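A: Start at the reactant end of the path, with the ring whole: `O=C(C(F)(F)F)[C@@H:1]1[N:2]([N:9]=O)[CH2:6]1>>O=[N+:9]=[N-:2].O=C(C(F)(F)F)[CH:1]=[CH2:6]`.
B: What does the ring hold?
A: Three atoms: two carbons and one nitrogen. The nitrogen is N2, the carbons are C1 and C6. N2 carries the nitroso group through N9. C1 carries one hydrogen and the carbonyl group with its trifluoromethyl group. C6 is a methylene carbon.
B: And the step as drawn?
A: The step drawn here, read from left to right, is a cheletropic loss of nitrous oxide from an N-nitrosoaziridine.
B: Which bonds have to change?
A: C6-N2 and C1-N2 break, so N2 leaves the ring and goes off with N9 and the oxygen on N9. C1 and C6 stay bonded, and the carbonyl group stays on C1. C6-C1 rises to a double bond, and N2-N9 gains double-bond character.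
B: Two bonds break at one nitrogen. What remains open is where the climb tops out and how those two bonds go. On what footing do you quote numbers?
A: The level is B3LYP-D3(BJ)/def2-SVP in the gas phase and the energies are given in electronic energy, unless something else is named; a barrier is counted from the minimum at the reactant end of the path. And by bond order is meant the Wiberg bond order in the IAO basis.
B: Then look at N2. What do C1-N2 and C6-N2 show on the climb?
A: 24% into the stretch of the path in which the bonds change, the electronic energy at B3LYP-D3(BJ)/def2-SVP in the gas phase stands at 21.8 kcal/mol above the minimum at the reactant end of the path; C6-N2 is 1.50 Å long (bond order 0.85), C1-N2 is 1.88 Å long (0.61).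
B: Where does the transition state lie?
A: The transition state comes at 32% of the stretch of the path in which the bonds change.
B: How far have the bond changes come there?
A: Judged by how far the bond changes have come at the transition state, 32% on average (under 40% early, over 60% late), the transition state is early; the per cent of the stretch says where it lies on the way, which is another measure.
B: How high does the path stand at that point?
A: The calculation has a barrier in electronic energy above the minimum at the reactant end of the path at B3LYP-D3(BJ)/def2-SVP in the gas phase that comes to 23.0 kcal/mol. Beside it stands a barrier in electronic energy above the minimum at the reactant end of the path at ωB97M-V/def2-TZVP//B3LYP-D3(BJ)/def2-SVP in the gas phase that comes to 30.8 kcal/mol.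
B: Which of C1-N2 and C6-N2 is further along at the transition state?
A: At the transition state, C1-N2 is further along than C6-N2.
B: Do those two bonds change together or one after the other?
A: Along the path C6-N2 lags behind C1-N2. Along the path the bonds change in one stage.
B: At what point on the stretch is each of them half changed?
A: C1-N2 is half changed at 34% of the stretch of the path in which the bonds change, and C6-N2 is half changed at 62% of that stretch.
B: Now N2 again, with C6-N2 and C1-N2, on the other side of the transition state.
A: 76% into the stretch of the path in which the bonds change, the electronic energy at B3LYP-D3(BJ)/def2-SVP in the gas phase stands at 2.6 kcal/mol above the minimum at the reactant end of the path; C6-N2 is 1.92 Å long (bond order 0.29), C1-N2 is 2.46 Å long (0.07). At 76% of that stretch the path is not yet at its end: the energy there lies 34.2 kcal/mol above the minimum at the product end of the path. The step has a reaction energy of -31.6 kcal/mol in electronic energy between the minima at the two ends of the path at B3LYP-D3(BJ)/def2-SVP in the gas phase.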